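Student: Looking at `O=[c:3]1[o:7][c:9](-c2cccc(C3OCCO3)c2)[n:8][s:1]1>>O=[C:3]=[O:7].c1cc(C2OCCO2)cc([C:9]#[N+:8][S-:1])c1`, which bonds have to be made and which have to be broken?

Tutor: Two bonds break, C9-O7 and S1-C3, and no pair of atoms that stands apart in the reactant ends up bonded. As drawn, from left to right, this step is a loss of carbon dioxide from a 1,3,4-oxathiazol-2-one to a nitrile sulfide. The reactant is one molecule built around a five-membered ring. Going round that ring from the sulfur, S1 is bonded to C3 and to N8, C3 to O7, O7 to C9, and C9 to N8 by a double bond. C3 carries a further oxygen outside the ring, as a carbonyl group. C9 carries a benzene ring, whereas N8 and S1 have no substituent. In the meta position to C9, that benzene ring bears a dioxolane ring, a five-membered ring of two oxygens, two methylene carbons and the one carbon between the oxygens, which is the point of attachment.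

The product side has two molecules. One is carbon dioxide, made of C3, O7 and the carbonyl oxygen. C3 has lost S1, O7 has lost C9, and C3-O7 rises to a double bond. The other is the nitrile sulfide, an open chain of C9, N8 and S1 attached to the benzene ring through C9. C9-N8, drawn double in the ring, is drawn triple here. This chain bears a formal plus charge on N8 and a formal minus charge on S1, and the reactant as drawn bears no formal charges.

The comparison is of electronic energies in the gas phase; the geometries come from B3LYP-D3(BJ)/def2-SVP and stay the same at both levels; reaction energies are differences between the separate, relaxed molecules of the two sides. From B3LYP-D3(BJ)/def2-SVP to B3LYP-D3(BJ)/def2-TZVP this step's reaction energy goes from 14.4 kcal/mol to 11.5 kcal/mol: the reaction energy shifts by -2.9 kcal/mol. In this class, with 261 steps counted, the median shift is -2.9 kcal/mol, with eight of ten between -3.2 kcal/mol and -2.2 kcal/mol; this step, one of those counted, lies inside that span. With a further step of this class in hand, its reaction energy at B3LYP-D3(BJ)/def2-SVP less 2.9 kcal/mol stands for the one at B3LYP-D3(BJ)/def2-TZVP; 0.7 kcal/mol is the margin, that span's farthest reach from its median; the margin is on the shift between the two levels alone, not on how accurate either level is. Worked on this step, 14.4 kcal/mol less 2.9 kcal/mol makes 11.5 kcal/mol: the value at B3LYP-D3(BJ)/def2-TZVP, to the tenth. B3LYP-D3(BJ)/def2-TZVP puts this step's reaction energy too low: on the same geometries ωB97M-V/def2-TZVP gives +21.7 kcal/mol.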